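How high is the climb that closes this chain into a ring? I start with the drawing: `c1cc(/[CH:11]=[CH:9]/[CH:1]=[CH:10]\[CH:6]=[CH:8]/[CH:4]=[CH2:5])co1>>c1cc([C@@H:11]2[CH2:5]\[CH:4]=[CH:8]/[CH:6]=[CH:10]\[CH:1]=[CH:9]/2)co1`. I read the chain starting at C5. C5 is a methylene end, joined to C4. Then come C8, C6, C10, C1 and C9, and the chain stops at C11. C11 carries a furan ring. The drawn double and single bonds alternate along the chain. In the product, C5 and C11 are joined, so a ring closes. The product ring has eight carbons. The furan ring stays on as a substituent. One bond forms: C5-C11. No bond breaks outright. C4-C8, C6-C10 and C1-C9 each rise to a double bond. C5-C4, C8-C6, C10-C1 and C9-C11 each drop to a single bond.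

As drawn, from left to right, this step is an 8 pi electrocyclic ring closure of an octatetraene. The barrier is counted from the lowest conformer of the tetraene; the reactant end of the computed path is a coiled form of the chain that lies above that conformer, so a height counted from that end is smaller and is not the barrier of the reaction.

Now I need the saddle point. How long is the forming bond there? How far has it come? What has the chain between its two ends done by then? Does charge gather on either end? I take these one at a time. By bond order is meant the Wiberg bond order in the IAO basis, by charge the IAO charge, at B3LYP-D3(BJ)/def2-SVP.

The forming bond goes first. The optimised saddle point has a C5-C11 distance of 2.25 Å at the transition state. For comparison, the path finishes with a C5-C11 distance of 1.54 Å at the product end of the path. Back at the transition state, I find a C5-C11 bond order of 0.34 at the transition state. C5-C11 has made 31% of its change in bond order. The saddle point is early.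

Next, the chain between the two ends. The same structure has a C4-C8 bond order of 1.39 at the transition state, a C6-C10 bond order of 1.40 and a C1-C9 bond order of 1.42. Among the bonds drawn to end up single, I read a C5-C4 bond order of 1.48, a C8-C6 bond order of 1.44 and a C10-C1 bond order of 1.43. Beside the furan ring, the structure has a C9-C11 bond order of 1.39.

Now the charges on the two ends, each traced along the path. The methylene end C5 carries -0.26 e on C5 at the reactant end of the path, and then -0.25 e on C5 at the transition state. C11 carries -0.10 e on C11 at the reactant end of the path, and then -0.10 e on C11 at the transition state.

That leaves my opening question, and it needs energies. The setting, unless another is named: electronic energy, ωB97X-D/def2-SVP//B3LYP-D3(BJ)/def2-SVP, the gas phase, with a barrier measured from the reactant at its lowest located minimum. Closing the ring takes a 14.6 kcal/mol barrier in electronic energy above the reactant at its lowest located minimum at ωB97X-D/def2-SVP//B3LYP-D3(BJ)/def2-SVP in the gas phase. Where does the step end? It ends at a reaction energy of -12.1 kcal/mol in electronic energy between the reactant and the product, each at its lowest located minimum at ωB97X-D/def2-SVP//B3LYP-D3(BJ)/def2-SVP in the gas phase.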